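`Br[CH2:6][C:3]([CH:5]=[N+:2]=[N-:4])=[O:8]>>[N:4]#[N:2].Br[CH2:6][CH:5]=[C:3]=[O:8]`

`Cl[CH2:6][C:3]([CH:5]=[N+:2]=[N-:4])=[O:8]>>[N:4]#[N:2].Cl[CH2:6][CH:5]=[C:3]=[O:8]`

One class holds both reactions shown: taken from left to right as drawn, either one is a Wolff rearrangement.

Single change between the two structures: the bromo member has bromine where the chloro member has chlorine. Left-hand side of each reaction: one molecule, a diazo ketone. C3 is the carbonyl carbon, double-bonded to O8, with C6 on one side and C5 on the other; C5 carries the diazo unit, N2 and N4. Right-hand side: two molecules, dinitrogen from N2 and N4, and a ketene in which O8 sits on C3, C3 on C5 and C5 on C6. New on the right-hand side: C6-C5. Gone from the left-hand side: C6-C3 and C5-N2. C3-C5 rises to a double bond, and N2-N4 rises to a triple bond. The halogen sits on C6 on both sides, directly on an atom whose bonds change.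

The level B3LYP-D3(BJ)/def2-SVP and the gas phase are common to the four reaction energies; reaction energies are ranked with their signs, the more negative being the lower, and not ranked at 1.0 kcal/mol or less apart; either member's reaction energy is a difference between the separate, relaxed molecules of the two sides: right-hand side less left-hand side; the same structures, optimised at B3LYP-D3(BJ)/def2-SVP, are used for both kinds of energy, and the harmonic frequencies come from that level; each free energy is that of ideal gases at 1 atm and 298.15 K; where one molecule becomes two, vibration is traded for the free motion of a further molecule, and the entropy so gained puts the reaction energy in free energy below the electronic one.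

In electronic energy the bromo member shows a reaction energy of -24.3 kcal/mol, the chloro member one of -22.8 kcal/mol: a difference of 1.5 kcal/mol, and the bromo member lies lower.

Taken in free energy, the reaction energy is -36.1 kcal/mol in the bromo member's case and -35.0 kcal/mol in the chloro member's; the bromo member's reaction energy is the lower of the two, by 1.1 kcal/mol.

Subtracting the bromo member's reaction energy from the chloro member's gives the energy of a formal exchange: the chloro member's reaction forwards, the bromo member's backwards.

From electronic energy to free energy, -11.8 kcal/mol is the shift of the bromo member's reaction energy and -12.2 kcal/mol that of the chloro member's; the difference was +1.5 kcal/mol and becomes +1.1 kcal/mol: a change of 0.4 kcal/mol.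

Within the class (135 counted pairs from 108 reactions), signs aside, the median is 12.5 kcal/mol for a reaction energy's shift and 0.4 kcal/mol for a difference's change, and 0.7 kcal/mol bounds the change in eight pairs out of ten; of 63 pairs with a lower member in electronic energy, that member is still the lower in free energy in 48, the other one in none, and the call is too close in 15; the pairs counted for the class include this pair.

Given a further pair from this class, the difference in free energy can be put equal to the one in electronic energy, a rule that is off by 0.7 kcal/mol or less eight times out of ten; of the 63 ranked pairs the ranking survives in 48; for a single reaction energy the median shift is 12.5 kcal/mol: at least twice a difference's 0.4 kcal/mol; what is measured is the change of the kind of energy, not the error of the harmonic treatment.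

Carried over unchanged, this pair's difference would be off by 0.4 kcal/mol, within the 0.7 kcal/mol allowed; the bromo member stays the lower member, in electronic energy and in free energy.

How often such an estimate holds was counted on some computed cases of the class; for further cases it may hold less often.

On the same geometries the more reliable ωB97M-V/def2-TZVP gives electronic reaction energies of -34.8 kcal/mol for the bromo member and -34.3 kcal/mol for the chloro member. By those values the two reaction energies are too close to rank. In free energy, by the same corrections as above, they become -46.6 kcal/mol for the bromo member and -46.5 kcal/mol for the chloro member, so there the two reaction energies are too close to rank.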